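In the diene `[CH2:6]=[CH:2]/[CH:8]=[CH:5]/OC` a methoxy group sits on C5, one end of the four-carbon chain C5, C8, C2, C6, and the other end, C6, is an unsubstituted methylene carbon. In the alkene `N#C/[CH:1]=[CH:7]\C#N` each of the two carbons C1 and C7 carries a cyano group, and the two groups are drawn cis. The product `CO[C@H:5]1[CH:8]=[CH:2][CH2:6][C@@H:1](C#N)[C@H:7]1C#N` is a cyclohexene. As drawn, C6-C1 forms and C5-C7 forms, while C2-C8 rises to a double bond and C5-C8, C2-C6 and C1-C7 drop to single bonds. The reacting atoms form a ring of six at the transition state, which is endo.

The forecaster reasoned that the methoxy group would push electron density into the diene, and that the two cyano groups would pull density away from C1 and C7. Such a pairing should bring the barrier below that of the unsubstituted parent cycloaddition. For the reaction energy, the forecaster argued that trading two pi bonds for two sigma bonds should release much energy. It reasoned that the lost conjugation of the cyano groups with the alkene and of the methoxy group with the diene would trim this release. The forecaster thought that three cis substituents on adjacent carbons would trim it further.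

An energy needs a convention: the level is ωB97M-V/def2-TZVP//B3LYP-D3(BJ)/def2-SVP in the gas phase and the energies are given in electronic energy, unless something else is named; a barrier is counted from the separated molecules. The saddle point then shows a barrier of 14.6 kcal/mol in electronic energy above the separated molecules at ωB97M-V/def2-TZVP//B3LYP-D3(BJ)/def2-SVP in the gas phase. The blind forecast of 14.0 kcal/mol for the barrier in electronic energy above the separated molecules at ωB97M-V/def2-TZVP//B3LYP-D3(BJ)/def2-SVP in the gas phase came out 0.6 kcal/mol too low, which counts as a hit. On the side of the product, the blind forecast of -35.0 kcal/mol for the reaction energy in electronic energy between the separate, relaxed molecules of the two sides at ωB97M-V/def2-TZVP//B3LYP-D3(BJ)/def2-SVP in the gas phase came out 8.5 kcal/mol too high.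

The same saddle point can be quoted in other kinds of energy. As the first correction, going from electronic energy to electronic energy with zero-point energy at B3LYP-D3(BJ)/def2-SVP in the gas phase raises the barrier, counted from the separated molecules, by 1.8 kcal/mol. Next, going from electronic energy to enthalpy at B3LYP-D3(BJ)/def2-SVP in the gas phase moves the barrier, counted from the separated molecules, by 1.0 kcal/mol, which counts as about the same. With the thermal terms complete, the calculation yields a barrier of 29.4 kcal/mol in free energy (harmonic, 1 atm) above the separated molecules at ωB97M-V/def2-TZVP//B3LYP-D3(BJ)/def2-SVP in the gas phase. A different handling of the soft vibrations leads to a barrier of 29.9 kcal/mol in free energy (low modes after Grimme, 1 atm) above the separated molecules at ωB97M-V/def2-TZVP//B3LYP-D3(BJ)/def2-SVP in the gas phase. The standard state of a free energy for dissolved species refers every species to unit molar concentration and not to unit pressure of an ideal gas. Referred to that state, the step has a barrier of 27.5 kcal/mol in free energy (harmonic, 1 M) above the separated molecules at ωB97M-V/def2-TZVP//B3LYP-D3(BJ)/def2-SVP in the gas phase.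

The method can be varied as well: with the saddle point and the minima on both sides kept as optimised at B3LYP-D3(BJ)/def2-SVP, the barrier in electronic energy above the separated molecules in the gas phase comes to 8.5 kcal/mol at B3LYP-D3(BJ)/def2-SVP, 12.1 kcal/mol at B3LYP-D3(BJ)/def2-TZVP, 11.8 kcal/mol at M06-2X/6-311+G(d,p), 13.8 kcal/mol at M06-2X/def2-TZVP and 14.6 kcal/mol at ωB97M-V/def2-TZVP. As for the basis set alone, set against B3LYP-D3(BJ)/def2-SVP, B3LYP-D3(BJ)/def2-TZVP//B3LYP-D3(BJ)/def2-SVP raises the barrier, counted from the separated molecules, by 3.6 kcal/mol, both in electronic energy in the gas phase.

The medium comes at the end. For the aromatic solvent, going from the gas phase to the SMD (solvation model based on density) continuum model of toluene at B3LYP-D3(BJ)/def2-SVP, in electronic energy, moves the barrier, counted from the separated molecules, by 0.1 kcal/mol, which counts as about the same. For the nitrile solvent, going from the gas phase to the SMD (solvation model based on density) continuum model of acetonitrile at B3LYP-D3(BJ)/def2-SVP, in electronic energy, lowers the barrier, counted from the separated molecules, by 1.4 kcal/mol.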